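In `C=C/[CH:8]=[N+:1](/C)[CH2-:9]` a vinyl group sits on C8, and in `C/[N+:1]([CH2-:9])=[CH:8]/[C:7](C)=[O:10]` an acetyl group sits on the same atom. In both, N1 stands between C8 and C9 and carries a methyl group, and C9 is a methylene end. The partner `C[C:2]#[C:3]CO` has a methyl group on C2 and a hydroxymethyl group on C3. For the vinyl member the reaction is drawn as `C=C/[CH:8]=[N+:1](/C)[CH2-:9].C[C:2]#[C:3]CO>>C=C[C@@H:8]1[N:1](C)[CH2:9][C:3](CO)=[C:2]1C`. C8-C2 forms and C9-C3 forms, so C8, N1, C9, C3 and C2 close a five-membered ring, and the acetyl member makes the same two new bonds. The varied group sits on an atom that gains a bond, and C9 lies two bonds away from it through N1. What does exchanging vinyl for acetyl do to the barrier? What changes at C8, at C2 and at C9 once the transition state is reached?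

For the energies, the level is ωB97M-V/def2-TZVP//B3LYP-D3(BJ)/def2-SVP in the gas phase, the energies are given in electronic energy and a barrier is counted from the separated molecules, unless something else is named. From the vinyl member to the acetyl member the barrier in electronic energy above the separated molecules at ωB97M-V/def2-TZVP//B3LYP-D3(BJ)/def2-SVP in the gas phase goes up by 5.6 kcal/mol, from 1.1 kcal/mol to 6.7 kcal/mol.

Now the two transition states. Bond orders are Wiberg bond orders in the IAO basis and charges are IAO charges, at B3LYP-D3(BJ)/def2-SVP. How far have C8-C2 and C9-C3 come in each member? In the calculation, the transition state is early in both members, and the two members are about the same in the share of its change in bond order that C8-C2 has made, the share of its change in bond order that C9-C3 has made and the charge on C3, all at the transition state. The charges on the reacting atoms remain to be compared, opening with the atom that carries the group: the charge on C8 at the transition state of the vinyl member, -0.13 e, is more positive than that at the transition state of the acetyl member, -0.20 e. Across the forming bond from C8 lies C2, and there the charge on C2 at the transition state of the acetyl member, -0.05 e, is more positive than that at the transition state of the vinyl member, -0.08 e. At the methylene end, the charge on C9 at the transition state of the vinyl member, -0.27 e, is more negative than that at the transition state of the acetyl member, -0.19 e.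

The step ends in `C=C[C@H]1C(C)=C(CO)CN1C` and `CC(=O)[C@@H]1C(C)=C(CO)CN1C`. As for the overall step, the reaction energy in electronic energy between the separate, relaxed molecules of the two sides at ωB97M-V/def2-TZVP//B3LYP-D3(BJ)/def2-SVP in the gas phase for the acetyl member, -71.3 kcal/mol, is higher than that for the vinyl member, -82.3 kcal/mol.

Does the charge on C9 at the transition state go along with the barrier here?

In this pair the lower barrier in electronic energy above the separated molecules at ωB97M-V/def2-TZVP//B3LYP-D3(BJ)/def2-SVP in the gas phase goes with the more negative charge on C9 at the transition state.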